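The reaction as drawn is `O=[C:6]=[C:9](F)F.CN(C)C(=O)[C:7]#[C:8]C(F)(F)F>>CN(C)C(=O)[C:7]1=[C:8](C(F)(F)F)[C:9](F)(F)[C:6]1=O`. In the left-hand molecule C6 carries the oxygen atom, and its neighbour C9 carries two fluorine atoms. In the second molecule C7 and C8 are the two ends of the triple bond: the dimethylamide group sits on C7 and the trifluoromethyl group on C8. Each of the four reacting carbons has a substituent of its own, and none of them carries hydrogen.

What becomes of these four carbons? As drawn, from left to right, this step is a [2+2] cycloaddition of a ketene with an alkyne to a cyclobutenone. C9-C8 forms and C6-C7 forms, so the carbon with the two fluorine atoms ends up bonded to the carbon with the trifluoromethyl group, and the carbon with the dimethylamide group ends up bonded to the carbonyl carbon. The product holds a four-membered ring of C6, C7, C8 and C9. C9-C6 drops to a single bond, and C7-C8, drawn triple on the left, is drawn double on the right.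

On which level was the path found? The saddle point and the minima on both sides were optimised at B3LYP-D3(BJ)/def2-SVP, and every other level named here is a single point on those geometries. Two questions remain open. How high is the barrier at each level, and what does the reaction energy come to at each?

Take the level of the geometries to begin with. Energies are given in electronic energy at B3LYP-D3(BJ)/def2-SVP in the gas phase and a barrier is counted from the separated molecules, unless something else is named. From the two molecules to the saddle point, the calculation finds a barrier of 6.0 kcal/mol above the separated molecules, in electronic energy at B3LYP-D3(BJ)/def2-SVP in the gas phase. For the whole reaction there is a reaction energy that comes to -72.6 kcal/mol between the separate, relaxed molecules of the two sides, in electronic energy at B3LYP-D3(BJ)/def2-SVP in the gas phase.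

What does B3LYP/6-31G(d) give for the same saddle point? The single points there yield a barrier of 11.0 kcal/mol above the separated molecules, in electronic energy at B3LYP/6-31G(d)//B3LYP-D3(BJ)/def2-SVP in the gas phase. For the whole reaction they yield a reaction energy that comes to -67.9 kcal/mol between the separate, relaxed molecules of the two sides, in electronic energy at B3LYP/6-31G(d)//B3LYP-D3(BJ)/def2-SVP in the gas phase. From B3LYP-D3(BJ)/def2-SVP to B3LYP/6-31G(d)//B3LYP-D3(BJ)/def2-SVP the barrier, counted from the separated molecules, rises by 5.0 kcal/mol; both barriers are in electronic energy in the gas phase.

Which values belong to M06-2X/6-311+G(d,p)? This saddle point now stands at a barrier of 10.8 kcal/mol above the separated molecules, in electronic energy at M06-2X/6-311+G(d,p)//B3LYP-D3(BJ)/def2-SVP in the gas phase. The two sides of the reaction are separated by a reaction energy that comes to -71.0 kcal/mol between the separate, relaxed molecules of the two sides, in electronic energy at M06-2X/6-311+G(d,p)//B3LYP-D3(BJ)/def2-SVP in the gas phase. From B3LYP-D3(BJ)/def2-SVP to M06-2X/6-311+G(d,p)//B3LYP-D3(BJ)/def2-SVP the barrier, counted from the separated molecules, rises by 4.8 kcal/mol; both barriers are in electronic energy in the gas phase.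

One level remains, ωB97M-V/def2-TZVP, and the same two questions go to it. The saddle point has a barrier of 11.6 kcal/mol above the separated molecules, in electronic energy at ωB97M-V/def2-TZVP//B3LYP-D3(BJ)/def2-SVP in the gas phase. The whole reaction has a reaction energy that comes to -72.8 kcal/mol between the separate, relaxed molecules of the two sides, in electronic energy at ωB97M-V/def2-TZVP//B3LYP-D3(BJ)/def2-SVP in the gas phase. From B3LYP-D3(BJ)/def2-SVP to ωB97M-V/def2-TZVP//B3LYP-D3(BJ)/def2-SVP the barrier, counted from the separated molecules, rises by 5.6 kcal/mol; both barriers are in electronic energy in the gas phase.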